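`C[C:8](C)(/[CH:2]=[CH:9]/c1ccc(C(F)(F)F)cc1)[O:4][C:6]#[N:7]`

How much does the barrier of this rearrangement depend on the level of theory?

Begin with the ring in which the bonds change: at the saddle point the reacting atoms form a ring of six atoms, namely C8, O4, C6, N7, C9 and C2. Here is the step as drawn, so that you can trace those atoms on the structures: `C[C:8](C)(/[CH:2]=[CH:9]/c1ccc(C(F)(F)F)cc1)[O:4][C:6]#[N:7]>>C[C:8](C)=[CH:2][C@H:9](c1ccc(C(F)(F)F)cc1)[N:7]=[C:6]=[O:4]`. On the left, C8 carries two methyl groups and O4, and O4 carries the cyano group, made of C6 and N7. C8 is also joined to C2, and C2 is double-bonded to C9, which bears the benzene ring with the trifluoromethyl group. On the right, N7 is bonded to C9, and the chain N7, C6, O4 ends in oxygen.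

Now read across the arrow. N7-C9 forms and O4-C8 breaks. C6-O4 rises to a double bond, C8-C2 rises to a double bond, and C2-C9 drops to a single bond. N7-C6 is drawn triple on the left and double on the right. As drawn, from left to right, this step is a [3,3]-sigmatropic rearrangement of an allylic cyanate or thiocyanate to an isocyanate or isothiocyanate.

The saddle point and the minima on both sides were optimised at B3LYP-D3(BJ)/def2-SVP in the gas phase. Every other level here is a single point on those same geometries. Two things are open. Which way does each other level shift the barrier, and by how much? And what value does the barrier take at each level?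

Unless something else is named, an energy here is an electronic energy at B3LYP-D3(BJ)/def2-SVP in the gas phase and a barrier is counted from the minimum at the reactant end of the path.

Take the shifts first, and keep the functional of the geometry's own level while the basis set changes. There are two such cases. In the first case, from B3LYP-D3(BJ)/def2-SVP to B3LYP-D3(BJ)/6-31G(d)//B3LYP-D3(BJ)/def2-SVP the barrier, counted from the minimum at the reactant end of the path, moves by 0.6 kcal/mol: the two values count as about the same; both barriers are in electronic energy in the gas phase. In the second case, from B3LYP-D3(BJ)/def2-SVP to B3LYP-D3(BJ)/def2-TZVP//B3LYP-D3(BJ)/def2-SVP the barrier, counted from the minimum at the reactant end of the path, falls by 2.2 kcal/mol; both barriers are in electronic energy in the gas phase. Then change the functional as well. For the third level on our way, from B3LYP-D3(BJ)/def2-SVP to PBE0-D3(BJ)/def2-TZVP//B3LYP-D3(BJ)/def2-SVP the barrier, counted from the minimum at the reactant end of the path, rises by 1.9 kcal/mol; both barriers are in electronic energy in the gas phase. Two levels remain, and their names begin with the same Greek letter. For the first of these, from B3LYP-D3(BJ)/def2-SVP to ωB97M-V/def2-TZVP//B3LYP-D3(BJ)/def2-SVP the barrier, counted from the minimum at the reactant end of the path, rises by 6.1 kcal/mol; both barriers are in electronic energy in the gas phase. For the last, from B3LYP-D3(BJ)/def2-SVP to ωB97X-D/6-311+G(d,p)//B3LYP-D3(BJ)/def2-SVP the barrier, counted from the minimum at the reactant end of the path, rises by 4.6 kcal/mol; both barriers are in electronic energy in the gas phase.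

Now the barriers themselves, in the same order of levels, with the geometry's own level in front. With the saddle point and the minima on both sides kept as optimised at B3LYP-D3(BJ)/def2-SVP, the barrier in electronic energy above the minimum at the reactant end of the path in the gas phase comes to 9.2 kcal/mol at B3LYP-D3(BJ)/def2-SVP, 8.6 kcal/mol at B3LYP-D3(BJ)/6-31G(d), 7.0 kcal/mol at B3LYP-D3(BJ)/def2-TZVP, 11.1 kcal/mol at PBE0-D3(BJ)/def2-TZVP, 15.3 kcal/mol at ωB97M-V/def2-TZVP and 13.8 kcal/mol at ωB97X-D/6-311+G(d,p).

What about the two ends of the path? Here the question is the reaction energy at each level, again in the same order. The step carries a -24.8 kcal/mol reaction energy at B3LYP-D3(BJ)/def2-SVP in the gas phase, in electronic energy, between the minima at the two ends of the path. With the two other basis sets come a -21.8 kcal/mol reaction energy at B3LYP-D3(BJ)/6-31G(d)//B3LYP-D3(BJ)/def2-SVP in the gas phase, in electronic energy, between the minima at the two ends of the path and a -22.9 kcal/mol reaction energy at B3LYP-D3(BJ)/def2-TZVP//B3LYP-D3(BJ)/def2-SVP in the gas phase, in electronic energy, between the minima at the two ends of the path. The third level on our way brings a -25.0 kcal/mol reaction energy at PBE0-D3(BJ)/def2-TZVP//B3LYP-D3(BJ)/def2-SVP in the gas phase, in electronic energy, between the minima at the two ends of the path. The last two levels bring a -21.1 kcal/mol reaction energy at ωB97M-V/def2-TZVP//B3LYP-D3(BJ)/def2-SVP in the gas phase, in electronic energy, between the minima at the two ends of the path and a -24.5 kcal/mol reaction energy at ωB97X-D/6-311+G(d,p)//B3LYP-D3(BJ)/def2-SVP in the gas phase, in electronic energy, between the minima at the two ends of the path.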